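`C[C:7](=[O:2])[C:9](N)=[C:1](C)C`

Four atoms carry every change in this step: C1, C9, C7 and O2, and at the saddle point they form a ring of four atoms. What has to be known before any energy is quoted? To begin with, what the structures themselves say. The reactant `C[C:7](=[O:2])[C:9](N)=[C:1](C)C` is an open chain. C7 is the carbonyl carbon, doubly bonded to O2 and bearing a methyl group. C9 bears the amino group and is doubly bonded to C1, which holds two methyl groups. The product is `C[C:7]1=[C:9](N)[C:1](C)(C)[O:2]1`, in which O2 is joined to C1. The whole change reads `C[C:7](=[O:2])[C:9](N)=[C:1](C)C>>C[C:7]1=[C:9](N)[C:1](C)(C)[O:2]1`.

Which bonds must change? C1-O2 forms. C9-C1 drops to a single bond. C9-C7 rises to a double bond. C7-O2 drops to a single bond. One bond forms and none breaks outright.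

Where do the geometries come from? The saddle point and the minima on both sides of it were optimised at B3LYP-D3(BJ)/def2-SVP in the gas phase, and each other level is a single point on those structures. How is an energy to be read here? The convention must be fixed beforehand: what follows is electronic energy at B3LYP-D3(BJ)/def2-SVP in the gas phase wherever nothing else is named, with each barrier counted from the minimum at the reactant end of the path.

How far does the height of this saddle point depend on the level that is named with it? Three other levels are at hand, and a sceptic asks about each in turn. What happens when the dispersion correction is left off and the basis set is kept? In the calculation, going from B3LYP-D3(BJ)/def2-SVP to B3LYP/def2-SVP//B3LYP-D3(BJ)/def2-SVP, in electronic energy in the gas phase, moves the barrier, counted from the minimum at the reactant end of the path, by 0.3 kcal/mol, which counts as about the same. What does the next level do, with its other basis set? Here going from B3LYP-D3(BJ)/def2-SVP to M06-2X/def2-TZVP//B3LYP-D3(BJ)/def2-SVP, in electronic energy in the gas phase, raises the barrier, counted from the minimum at the reactant end of the path, by 2.2 kcal/mol. And the remaining level? For it, going from B3LYP-D3(BJ)/def2-SVP to ωB97M-V/def2-TZVP//B3LYP-D3(BJ)/def2-SVP, in electronic energy in the gas phase, lowers the barrier, counted from the minimum at the reactant end of the path, by 1.1 kcal/mol.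

What, then, are the heights themselves, taken in that same order of levels? Computed side by side, with the saddle point and the minima on both sides kept as optimised at B3LYP-D3(BJ)/def2-SVP, the barrier in electronic energy above the minimum at the reactant end of the path in the gas phase comes to 49.2 kcal/mol at B3LYP-D3(BJ)/def2-SVP, 48.9 kcal/mol at B3LYP/def2-SVP, 51.4 kcal/mol at M06-2X/def2-TZVP and 48.1 kcal/mol at ωB97M-V/def2-TZVP.

What does the ring closure cost between the two minima? The geometry's own level yields a reaction energy in electronic energy between the minima at the two ends of the path at B3LYP-D3(BJ)/def2-SVP in the gas phase that comes to 24.5 kcal/mol. With the dispersion correction left off, the calculation finds a reaction energy in electronic energy between the minima at the two ends of the path at B3LYP/def2-SVP//B3LYP-D3(BJ)/def2-SVP in the gas phase that comes to 23.5 kcal/mol. The third level returns a reaction energy in electronic energy between the minima at the two ends of the path at M06-2X/def2-TZVP//B3LYP-D3(BJ)/def2-SVP in the gas phase that comes to 21.0 kcal/mol. The fourth has a reaction energy in electronic energy between the minima at the two ends of the path at ωB97M-V/def2-TZVP//B3LYP-D3(BJ)/def2-SVP in the gas phase that comes to 20.5 kcal/mol.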